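The bonds to be made and broken are read from the reaction as drawn: `C[C:2]([CH:9]=[CH2:8])=[CH2:7].c1csc([CH:3]=[O:4])c1>>C[C:2]1=[CH:9][CH2:8][O:4][C@H:3](c2cccs2)[CH2:7]1`. The step drawn here, read from left to right, is a hetero-Diels-Alder reaction of a diene with a heterodienophile. The diene on the left is isoprene, a four-carbon chain C7, C2, C9, C8 with the double bonds C7-C2 and C9-C8 at its two ends and a methyl group on the inner carbon C2. Its partner is the aldehyde of thiophene: the carbonyl group C3-O4 is attached through C3 to the ring carbon next to sulfur, and C3 also carries one hydrogen. On the right stands one molecule, a six-membered ring of five carbons and the oxygen O4. Two bonds are new there. C7-C3 joins the methylene end C7 to the carbonyl carbon, and C8-O4 joins the methylene end C8 to the carbonyl oxygen. No pair of atoms loses its connection. C3-O4 drops to a single bond, as do C7-C2 and C9-C8, and C2-C9, single in the diene, rises to a double bond. In the product the methyl group stands on C2, one end of that ring double bond, and C9 at its other end carries one hydrogen. C3, which bears the thiophene ring, is drawn with one definite configuration. The two reaction energies told here are taken between the separate, relaxed molecules of the two sides, as the product side's energy less the reactant side's; the level is B3LYP-D3(BJ)/def2-SVP in the gas phase, for geometries and harmonic frequencies too; the class is one in which two molecules become one; 298.15 K, every species an ideal gas at 1 atm. The correction of this step is +18.2 kcal/mol: its reaction energy is -22.0 kcal/mol in electronic energy and -3.8 kcal/mol in free energy. By itself the entropy term is +14.5 kcal/mol: of two molecules' translation and rotation only one molecule's is left in the product; the remaining +3.7 kcal/mol of the correction comes from zero-point energy and thermal enthalpy. Whatever the class, over 22,021 computed steps in which two molecules become one, the largest with 28 non-hydrogen atoms, around a median of +18.1 kcal/mol, four in five of the corrections lie from +16.1 kcal/mol to +19.7 kcal/mol; for a similar step of a class not counted here: add 18.1 kcal/mol to its electronic reaction energy; margin 2.0 kcal/mol. That count is mostly of cycloadditions, though, and a whole class of any kind can lie outside its margin, often at about 15 kcal/mol. +18.7 kcal/mol is the median correction of 648 counted steps of this one class; four in five of them lie from +17.1 kcal/mol to +19.4 kcal/mol; the step told here stands inside that range. To estimate the reaction energy in free energy of a further step of this class, add 18.7 kcal/mol to its electronic reaction energy and allow 1.6 kcal/mol (how far that range reaches from its median); the two margins come from how far the corrections scatter; the error of the level itself is in neither. For this step the count of molecules alone leads to -3.9 kcal/mol, the calculation to -3.8 kcal/mol: a gap of 0.1 kcal/mol, inside the count's margin of 2.0 kcal/mol. With the class's median instead, -22.0 kcal/mol plus 18.7 kcal/mol makes -3.3 kcal/mol, 0.5 kcal/mol away from the computed -3.8 kcal/mol, inside the class's margin of 1.6 kcal/mol; here the coarser rule comes nearer.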